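`[nH]1nc(-c2ccccc2-c2ccc(cc2)Cn2c(=O)[cH:3][c:2](cc2CCCC)[O:8][CH2:4][CH:7]=[CH2:5])nn1`

How high is the barrier of this step, and how long are C5-C3 and C4-O8 at its transition state?

The forecaster's first thought on seeing this drawing concerned the ring: `[nH]1nc(-c2ccccc2-c2ccc(cc2)Cn2c(=O)[cH:3][c:2](cc2CCCC)[O:8][CH2:4][CH:7]=[CH2:5])nn1>>[CH2:5]([C@H:3]1[C:2](=[O:8])C=C(CCCC)N(C1=O)Cc1ccc(-c2c(cccc2)-c2nn[nH]n2)cc1)[CH:7]=[CH2:4]`. The forecaster reasoned that this pyridone ring had less to give up at the transition state than the benzene ring of an allyl phenyl ether. It argued that the ring nitrogen and the ether oxygen would both push electron density toward C3. C3 should then be a good partner for C5. The forecaster expected O8 to develop carbonyl character as C2 became a ketone. All this should place the barrier somewhat below that of a simple allyl phenyl ether. The forecaster reasoned that some ring stabilisation would be lost all the same and that the transition state would be tight.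

For the two distances, the forecaster reasoned that the ring would resist bond formation at C3. It expected C4-O8 to stretch well beyond its value in an aliphatic allyl vinyl ether. It expected bond making to be substantial as well, and it expected C5-C3 to be the longer of the two distances.

Now let us read the drawing itself, patiently. In kind, the step is a Claisen rearrangement of an allyl aryl ether. In the reactant, O8 links C2 of the ring to the allyl group through C4. C3 is the ring carbon next to C2. C5-C3 forms and C4-O8 breaks. O8-C2 turns into a double bond, C7-C4 becomes double, and C5-C7 becomes a single bond.

With that in hand, we can turn to the numbers. Both geometries and energies are those of the neural network potential OrbMol v2. For the energies, barriers count from the reactant-side minimum, in gas-phase electronic energy. This step has a barrier of 30.8 kcal/mol. The blind guess of 32.0 kcal/mol for the barrier lay 1.2 kcal/mol too high. Over the whole step the calculation finds a -7.5 kcal/mol reaction energy, between the minima at either end. The barrier belongs to a single initial conformer.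

Next come the bonds. Bond orders are Wiberg values, by GFN2-xTB. At C2 the computation shows a bond order of 1.29 for C2-C3 in the transition structure, beside a bond order of 1.36 for O8-C2. The allyl unit shows a bond order of 1.40 for C7-C4, beside a bond order of 1.51 for C5-C7.

Now your two distances. The new bond appears as C5-C3 at 1.56 Å in the path's last minimum. The saddle point shows a bond order of 0.34 for C5-C3 at the saddle point, with C5-C3 measuring 2.19 Å at the transition state. The forecast of 2.30 Å for C5-C3 proved 0.11 Å too long. The bond that breaks appears as C4-O8 at 1.43 Å at the path's start. The saddle point shows a bond order of 0.42 for C4-O8 at the saddle point, with C4-O8 at 1.93 Å in the transition structure. The guess of 2.20 Å for C4-O8 came out 0.27 Å too long. The potential stands in for ωB97M-V/def2-TZVPD. The energy of the saddle point was lowered by three tenths of a kcal/mol, to agree with DFT on steps of this kind.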